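Bonds to make in `CC(=O)[N-:4]/[N+:6](C)=[N:2]/C.C[Se][CH:9]=[CH2:7]>>C[Se][C@@H:9]1[N:4](C(C)=O)[N:6](C)[N:2](C)[CH2:7]1`: N2-C7 and N4-C9. Two bonds form and none breaks as drawn. On the left, N2-N6 and C7-C9 are each drawn double, and on the right each is drawn single. So N2-N6 drops to a single bond, and C7-C9 drops to a single bond.

Now the partners. In `C/[N:2]=[N+:6](\C)[N-:4]C(C)=O` the nitrogen chain runs N4, N6, N2. N4 carries the acetyl group and the formal negative charge, N6 carries a methyl group and the formal positive charge, and N2 carries the other methyl group. In `[CH2:7]=[CH:9][Se]C` the methylseleno group stands on C9, and C7 is the methylene end. Each end of the nitrogen chain takes one alkene carbon: N2 bonds to C7, and N4 bonds to C9. The product `C[Se][C@H:9]1[CH2:7][N:2](C)[N:6](C)[N:4]1C(C)=O` has a five-membered ring of three nitrogens and two carbons, and its formal charges are gone. In that ring C9 is bonded to N4, C7 and selenium.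

The step drawn here, read from left to right, is a 1,3-dipolar cycloaddition of an azimine to an alkene. The saddle point in the calculation has the exo shape, with the methylseleno group as the reference group.

The structures give the bonds, but they give no height. How high is the barrier of this saddle point? What number comes out when the same geometries go to other levels? And where does the step end up in energy?

Convention for everything below: energies are given in electronic energy at ωB97M-V/def2-TZVP//B3LYP-D3(BJ)/def2-SVP in the gas phase, unless something else is named, and a barrier is counted from the separated molecules. For this saddle point the calculation has a barrier of 13.6 kcal/mol in electronic energy above the separated molecules at ωB97M-V/def2-TZVP//B3LYP-D3(BJ)/def2-SVP in the gas phase.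

Next, the geometries stay fixed and the level changes. How does the number read then? Side by side, the barrier in electronic energy above the separated molecules in the gas phase, always with the saddle point and the minima on both sides as optimised at B3LYP-D3(BJ)/def2-SVP, comes to 5.7 kcal/mol at B3LYP-D3(BJ)/def2-SVP, 11.7 kcal/mol at B3LYP-D3(BJ)/def2-TZVP, 14.3 kcal/mol at M06-2X/def2-TZVP, 4.7 kcal/mol at PBE0-D3(BJ)/def2-SVP and 13.6 kcal/mol at ωB97M-V/def2-TZVP.

Two shifts against the geometry's own level go into these notes. The one to note for later: in electronic energy in the gas phase, the change from B3LYP-D3(BJ)/def2-SVP to B3LYP-D3(BJ)/def2-TZVP//B3LYP-D3(BJ)/def2-SVP raises the barrier, counted from the separated molecules, by 6.0 kcal/mol. The second one: in electronic energy in the gas phase, the change from B3LYP-D3(BJ)/def2-SVP to M06-2X/def2-TZVP//B3LYP-D3(BJ)/def2-SVP raises the barrier, counted from the separated molecules, by 8.6 kcal/mol.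

Last question: where does the step lead once the ring is closed?

The step has a -32.0 kcal/mol reaction energy in electronic energy between the minima at the two ends of the path at ωB97M-V/def2-TZVP//B3LYP-D3(BJ)/def2-SVP in the gas phase. The path shows a -28.7 kcal/mol reaction energy in electronic energy between the minima at the two ends of the path at B3LYP-D3(BJ)/def2-SVP in the gas phase.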